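The groups at the reacting atoms can be read from the drawing: `CC[C:8](=O)[N:1](C)/[CH:7]=[N:4]/c1ccoc1>>CC[C:8](=O)[N:4](c1ccoc1)/[CH:7]=[N:1]/C`. The step drawn here, read from left to right, is a 1,3-shift of an acyl group between the two nitrogens of an amidine. On the left, N1 carries three groups: a methyl group, the carbon C7, and C8, the carbonyl carbon of a propanoyl group. C8 bears the carbonyl oxygen and an ethyl chain. C7 bears one hydrogen and stands between the two nitrogens, joined to N1 by a single bond and to N4 by a double bond. N4 carries a five-membered furan ring, attached through a ring carbon that has no bond to the ring oxygen. In this step C8-N1 breaks and the new bond C8-N4 forms. In the same step, N1-C7 rises to a double bond and C7-N4 drops to a single bond. In the product, N4 bears the propanoyl group, the furan ring and C7, and N1 bears the methyl group and its new double bond to C7. The two barriers told here count from the reactant at its lowest located minimum; in this class one molecule passes through the saddle point; all at B3LYP-D3(BJ)/def2-SVP in the gas phase, the geometries and harmonic frequencies too. The zero-point energy is the vibrational energy left at absolute zero; the saddle point's share less the starting point's is added to the electronic barrier. This step's barrier: 40.8 kcal/mol in electronic energy, 38.8 kcal/mol with zero-point energy; the correction is -2.0 kcal/mol. The class is counted over 86 steps: their median correction is -1.8 kcal/mol, and four in five of them fall between -2.1 kcal/mol and -1.4 kcal/mol; the step told here lies inside that range. Once 1.8 kcal/mol was taken off, the electronic barrier came within the margin, 0.4 kcal/mol, of the barrier with zero-point energy in at least four of five counted steps; estimate a further step likewise. The rule's answer for this step is 39.0 kcal/mol, the calculated barrier 38.8 kcal/mol; they part by 0.2 kcal/mol: inside the margin.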